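Two bonds have to be made in `[N-:5]=[N+:3]=[O:9].Clc1ccc(C[C:6]#[CH:8])cc1>>Clc1ccc(C[c:6]2[n:5][n:3][o:9][cH:8]2)cc1`: O9-C8 and N5-C6. No bond breaks. The step drawn here, read from left to right, is a 1,3-dipolar cycloaddition of nitrous oxide to an alkyne.

What stands on the left? Nitrous oxide is an open chain of three atoms: N5 at one end with a formal negative charge, N3 in the middle with a formal positive charge, and O9 at the other end. Its partner is a terminal alkyne. C8 bears a hydrogen, and C6 bears a methylene group joined to a benzene ring, with a chlorine para to that methylene.

What stands on the right? One molecule, drawn with no formal charges. It contains a five-membered ring of two carbons, two nitrogens and one oxygen.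

How are the ring atoms joined? O9 is bonded to C8 and N3, N5 is bonded to C6 and N3, and C8 is bonded to C6.

What has changed at the old bonds? O9-N3, drawn double on the left, drops to a single bond. C8-C6, a triple bond in the alkyne, now lies within the ring.

What sits on the ring? N5, N3 and O9 carry no substituent.

Electronic energies in the gas phase are used throughout; the geometries come from B3LYP-D3(BJ)/def2-SVP and stay the same at both levels; each reaction energy is taken between the separate, relaxed molecules of the two sides. This step's reaction energy reads -40.8 kcal/mol at B3LYP/def2-SVP and -45.1 kcal/mol at B3LYP-D3(BJ)/def2-SVP: a shift of -4.3 kcal/mol. Among the 119 steps counted for this class, the same change of level shifts the reaction energy by -4.3 kcal/mol in the median, by -6.0 kcal/mol to -3.9 kcal/mol in eight of ten; this step is among those counted and lies inside that span. Given a further step of the class, its reaction energy at B3LYP/def2-SVP less 4.3 kcal/mol stands for the one at B3LYP-D3(BJ)/def2-SVP, give or take 1.7 kcal/mol, that span's farthest reach from its median; such a margin covers the move from one level to the other and says nothing of the error left at the second. Worked on this step, -40.8 kcal/mol less 4.3 kcal/mol makes -45.1 kcal/mol: the value at B3LYP-D3(BJ)/def2-SVP, to the tenth; taken over unchanged, the value at B3LYP/def2-SVP would lie 4.3 kcal/mol from the one at B3LYP-D3(BJ)/def2-SVP.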